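I take the step as drawn: `C(C1=C(C=O)[C@]([C:4](=[CH2:5])C=O)(O)C[C@@H]1OC(=O)C)O.C[C:8](C)C>>C(=O)C1=C(CO)[C@@H](OC(=O)C)C[C@@]1([C:4]([CH2:5][C:8](C)(C)C)C=O)O`. One bond has to form, C5-C8. No drawn bond has to break. C5-C4 falls to a single bond. The change drawn is an attack of a carbon radical on the unsubstituted end of an alkene that bears a carbonyl group.

Now the groups on the reacting atoms. C8 is the radical centre of the tert-butyl radical, and it carries three methyl groups. C5 is a methylene carbon with two hydrogens. C4 carries a formyl group and is bonded to a ring carbon that also bears a hydroxyl group. The ring of the substrate has five members. The product is drawn with C4 as its radical centre, next to that formyl group.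

Two questions are open for me. How far apart are C5 and C8 in the transition structure? How far has C5-C4 stretched there? I write down the reactant picture: the substrate has C5-C4 of length 1.33 Å at the reactant end. Next picture: the computation shows C5-C8 at 2.36 Å in the transition structure and C5-C4 measuring 1.35 Å in the transition structure. The third picture has a C5-C8 length of 1.56 Å at the product end of the path and C5-C4 measuring 1.49 Å at the path's end.

That leaves the energy. How high is the barrier? Where do the products lie? For the energies, values are gas-phase free energy (Grimme's treatment of low modes, 298 K, 1 atm), counted from the two partners' complex. Both energies and geometries are those of the neural network potential OrbMol v2. I commit to the climb: the two partners face a 2.8 kcal/mol barrier. The step comes with a reaction energy of -23.6 kcal/mol, from one end of the path to the other. The barrier starts from one arrangement and conformer of the partners, and a lower one may exist. The potential was fitted to ωB97M-V/def2-TZVPD.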